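Bonds to make and break in `C/[N+:7]([CH2-:9])=[CH:5]\C#N.CS(=O)(=O)/[CH:1]=[CH:3]/C>>CS(=O)(=O)[C@@H:1]1[C@@H:5](C#N)[N:7](C)[CH2:9][C@H:3]1C`: C5-C1 and C9-C3 form, none breaks, and C1-C3 drops to a single bond. The step drawn here, read from left to right, is a 1,3-dipolar cycloaddition of an azomethine ylide to an alkene.

The ylide partner, `C/[N+:7]([CH2-:9])=[CH:5]\C#N`, has its reacting atoms in the order C9, N7, C5. C9 is a methylene end with the formal minus charge. N7 has the formal plus charge and a methyl group. C5 has one hydrogen and the cyano group, and it is joined to N7 by the drawn double bond. The alkene partner, `CS(=O)(=O)/[CH:1]=[CH:3]/C`, has its double bond between C1 and C3, drawn trans. C1 has one hydrogen and the methanesulfonyl group, a sulfur with two oxygens and a methyl group on it. C3 has one hydrogen and a methyl group.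

The labels give the pairing: C5, the cyano carbon, joins C1, the sulfonyl carbon, and the methylene end C9 joins C3, the methyl carbon. The cyano group, the sulfonyl group and the two methyl groups carry through as drawn.

In the product, `CS(=O)(=O)[C@@H:1]1[C@@H:5](C#N)[N:7](C)[CH2:9][C@H:3]1C`, the bonds C5-C1 and C9-C3 close a five-membered ring with N7 in it. The formal charges of the ylide are gone, and its drawn carbon-nitrogen double bond is a single bond here. C5, C1 and C3 are each drawn as a defined stereocentre, and C9 is now a ring methylene.

Gas phase, electronic energies, barriers from the complex of the two partners; the geometries come from B3LYP-D3(BJ)/def2-SVP. At B3LYP-D3(BJ)/def2-SVP the saddle point lies 9.6 kcal/mol below the separated molecules and above the complex to which they first bind, 12.7 kcal/mol below them: the barriers here count from that complex. Keep basis-set superposition in mind: with a double-zeta basis, partners that sit close use each other's basis functions, so the complex and the saddle point both come out a few kcal/mol too low relative to the separated molecules. This step's barrier is 3.1 kcal/mol at B3LYP-D3(BJ)/def2-SVP and 4.8 kcal/mol at ωB97M-V/def2-TZVP: it moves by +1.7 kcal/mol. Eight of ten of the 308 steps of its class computed alike show a move between +0.4 kcal/mol and +2.5 kcal/mol, with a median of +1.5 kcal/mol: this step lies inside that span. What to allow for on a next step of this class computed alike: 1.1 kcal/mol around the barrier at B3LYP-D3(BJ)/def2-SVP with the class's median added, as in eight of ten or more of these steps. This step's own sum, 4.6 kcal/mol, misses its barrier at ωB97M-V/def2-TZVP by 0.2 kcal/mol: within the allowance; taken as it is, the barrier at B3LYP-D3(BJ)/def2-SVP misses that at ωB97M-V/def2-TZVP by 1.7 kcal/mol; this step is itself among the 308 steps counted.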